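`Fc1ccc([N:8]=[N+:7]=[N-:2])cc1.COC[C:5]#[CH:9]`

Which of the bonds among N8, C5, N2 and C9 have to be made, and which broken? Read the labels off the drawing: `Fc1ccc([N:8]=[N+:7]=[N-:2])cc1.COC[C:5]#[CH:9]>>COC[c:5]1[n:8](-c2ccc(F)cc2)[n:7][n:2][cH:9]1`. As drawn, from left to right, this step is a 1,3-dipolar cycloaddition of an azide to an alkyne.

What are the two molecules? On the left you have an aryl azide: a chain of three nitrogens, N8, N7 and N2, fixed through N8 to a benzene ring that has a fluorine para to it. Beside it stands a terminal alkyne, with C5 and C9 joined by a triple bond; C9 has a hydrogen and C5 has a methoxymethyl group. Now, what must happen between them? N8-C5 forms, and N2-C9 forms as well: those are the two new bonds, and no bond in the drawing is cut outright. The triple bond C5-C9 of the alkyne is a bond of the ring on the right, and N7-N2, drawn double in the azide, is a ring bond too. How is the product built? You get a ring of five atoms, three nitrogens in a row and two carbons. Where do the substituents stand in it? The fluorophenyl ring is on N8 and the methoxymethyl group on C5, two neighbouring ring atoms, and the hydrogen is on C9, next to N2.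

The structures are the gas-phase ones throughout, and a solvent model is laid on them in single-point calculations; one level serves throughout, B3LYP-D3(BJ)/def2-SVP, and the energies are electronic; as its zero a barrier has the separated molecules. The barrier of this step is 10.1 kcal/mol in the gas phase, 12.7 kcal/mol in a conductor-like polarizable continuum model of acetonitrile: a change of +2.6 kcal/mol. Across the 486 steps counted in this class, the shift of the barrier has +2.0 kcal/mol as its median and +1.0 kcal/mol to +3.1 kcal/mol as the span of eight in ten; this step belongs to those counted and lies within that span. With a further step of the class in view, its barrier in the gas phase plus 2.0 kcal/mol stands for the one in the conductor-like model of acetonitrile, plus or minus 1.1 kcal/mol (so far does the span reach from its median); the margin is as wide as the shift scatters in the class and says nothing of a model's accuracy; at 1.1 kcal/mol the margin is over half of the median's 2.0 kcal/mol: the rule says which way the barrier shifts rather than how far. On the present step 10.1 kcal/mol plus 2.0 kcal/mol comes out at 12.1 kcal/mol; the barrier computed in the conductor-like model of acetonitrile is 12.7 kcal/mol, so that 0.6 kcal/mol lies between the two, inside the margin; had nothing been added, 2.6 kcal/mol would lie between the two. On the same geometries the more reliable ωB97M-V/def2-TZVP gives this step a gas-phase barrier of 17.4 kcal/mol.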